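Start with what stands on the reacting carbons as drawn. The diene `C1[CH:6]=[CH:8][CH:1]=[CH:2]1` is a ring of five carbons. Its two ends, C6 and C2, carry hydrogen only, and both are joined to the ring's methylene carbon. C8 and C1 stand between them. The partner `CO/[CH:9]=[CH:7]/C#N` is a trans alkene with a methoxy group on C9 and a cyano group on C7.

What has to be known next is which bonds change, and the drawing answers that. The whole change is `C1[CH:6]=[CH:8][CH:1]=[CH:2]1.CO/[CH:9]=[CH:7]/C#N>>CO[C@H:9]1[C@H:6]2C[C@H:2]([CH:1]=[CH:8]2)[C@@H:7]1C#N`. Two bonds form: C6-C9 and C2-C7. C8-C1 rises to a double bond, while C6-C8, C1-C2 and C9-C7 each drop to a single bond. In the drawn product, C6, C8, C1, C2, C7 and C9 make up a new ring of six atoms, and the methylene carbon bridges C6 and C2.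

Where, then, is the fork? The bonds offer none, for they are the same on both paths. The paths go by two names, endo, ending in `CO[C@@H]1[C@@H](C#N)[C@H]2C=C[C@@H]1C2`, and exo, ending in `CO[C@@H]1[C@@H](C#N)[C@@H]2C=C[C@H]1C2`. On each, the reacting atoms form a ring of six atoms at the transition state.

Can the structures alone say which name should carry the lower barrier? The forecaster assumed that endo would refer to the path with the cyano group in that position. The forecaster reasoned that this group could interact with the developing double bond of the diene. The methoxy oxygen would offer only lone pairs. A slender cyano group should also ask for little room, and the forecaster mistakenly thought that an endo methoxy group would bring its methyl over the bridging methylene, though it is an exo group that lies near that bridge. The forecaster expected that the endo path would have the lower barrier.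

Unless something else is named, an energy here is an electronic energy at ωB97M-V/def2-TZVP on geometries from B3LYP-D3(BJ)/def2-SVP in the gas phase, and a barrier is counted from the separated molecules. The blind forecast that the endo path would have the lower barrier does not hold: the barrier in electronic energy above the separated molecules at ωB97M-V/def2-TZVP//B3LYP-D3(BJ)/def2-SVP in the gas phase on the endo path, 21.1 kcal/mol, and that on the exo path, 22.0 kcal/mol, are about the same.

Two barriers alone leave open what the saddle points look like, and a sceptic wants to see them. Before any bond is graded, the terms need fixing: charges are IAO charges and bond orders are Wiberg bond orders in the IAO basis, at B3LYP-D3(BJ)/def2-SVP.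

How far apart are the joining carbons on the endo path? The optimised structure has C6-C9 at 2.17 Å and C2-C7 at 2.24 Å at the endo transition state. And how do the two new bonds stand against each other there? At the endo transition state, C6-C9 and C2-C7 are about equally far along.

Now the exo path, whose saddle point shows C6-C9 at 2.06 Å and C2-C7 at 2.29 Å at the exo transition state. Set bond by bond beside the endo structure, C6-C9 at the exo transition state, 2.06 Å, is shorter than that bond at the endo transition state, 2.17 Å. The other new bond gives the second comparison: C2-C7 at the exo transition state, 2.29 Å, is longer than that bond at the endo transition state, 2.24 Å.

Where on the way from the separate molecules to the product do these structures stand? The transition state is central in both paths.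

Do the charges tell the two saddle points apart? At the carbon bearing the cyano group, the charge on C7 at the endo transition state, -0.23 e, is more positive than that at the exo transition state, -0.26 e. For the other reacting carbons, the two paths are about the same in the charge on C6, the charge on C2 and the charge on C9, all at the transition state.

What about the two products? The reaction energy in electronic energy between the separate, relaxed molecules of the two sides at ωB97M-V/def2-TZVP//B3LYP-D3(BJ)/def2-SVP in the gas phase on the endo path, -26.1 kcal/mol, and that on the exo path, -25.7 kcal/mol, are about the same.

That leaves the question of the gap between the two barriers. In the calculation, the barrier in electronic energy above the separated molecules at ωB97M-V/def2-TZVP//B3LYP-D3(BJ)/def2-SVP in the gas phase of the exo path and that of the endo path lie 0.9 kcal/mol apart, which counts as about the same. Can a winner be named from this? The endo path and the exo path lie too close to name a winner.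

How do the two barriers stand on the energies of the geometry calculation itself? The barrier in electronic energy above the separated molecules at B3LYP-D3(BJ)/def2-SVP in the gas phase on the endo path, 16.2 kcal/mol, is lower than that on the exo path, 17.3 kcal/mol.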